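`Fc1c(nc(nc1)-c1c2cc(cnc2[nH]c1)F)N[C@H:3]([C:8]1([CH2:5][CH2:7][CH2:6][CH2:2][CH2:4]1)[CH3:1])CC(=O)O`

Both sides of this step carry the same acid arm, the same amine link at C3 and the same fluorinated heteroaromatic groups, and we leave all of that at the edge of the board. Here is the molecule: `Fc1c(nc(nc1)-c1c2cc(cnc2[nH]c1)F)N[C@H:3]([C:8]1([CH2:5][CH2:7][CH2:6][CH2:2][CH2:4]1)[CH3:1])CC(=O)O`. No bond forms or breaks: this is a cyclohexane ring leaving its chair. We read the moving part straight off the drawing: C8, C4, C2, C6, C7 and C5 make the ring, closed by the C5-C8 bond. Behind both energies and geometries stands OrbMol v2 (a neural network potential). C8 is the quaternary ring carbon, bonded to the methyl C1 and to the branched C3. C1 on C8 is axial and C3 on C8 is equatorial in the starting chair. The path starts from this chair, which need not be the lower one. From the chair the ring passes to a twist-boat.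

The forecaster started from the bare ring, reasoning that leaving a chair meant passing a half-chair-like saddle point with several ring bonds forced toward eclipsing, then settling in a twist-boat that kept some torsional strain. The substituents on C8 were judged to change this picture only modestly: the methyl pressed against the axial hydrogens on its face of the ring and raised the starting chair, and twisting moved it away, releasing part of that strain in the twist-boat and less of it at the transition state. The large C3 group was taken as anchored in its place, with gauche contacts to C4 and C5, and in the twist-boat C8 was pictured at an isoclinal-like position that shared the crowding between its substituents, at some small cost to C3. The saddle point was thought slightly lower than in the parent ring, though puckering near the crowded C8 was charged against that gain. The acid and the amine-linked heteroaromatic were set aside as spectators beyond the ring. On these grounds the forecaster committed to a barrier just under the parent's and an end point somewhat further below the parent's.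

Now we turn to the calculation. The potential approximates ωB97M-V with def2-TZVPD. The total pucker of the ring reads 0.58 Å in the transition state, against 0.56 Å in the chair and 0.79 Å in the twist-boat. Numbers mean gas-phase electronic energy, counted from the starting form, save where noted. Climbing from the chair, we reach a saddle point 10.1 kcal/mol above the start in electronic energy. The path started from a single initial conformer. On the barrier in electronic energy the forecaster named 10.0 kcal/mol, which is 0.1 kcal/mol too low. Adding the vibrational terms, we write down a barrier of 10.6 kcal/mol in free energy at 298 K, low modes treated after Grimme. Then we come down into the twist-boat. The second minimum sits 3.7 kcal/mol above the first in electronic energy. The free energy of the step at 298 K comes to 4.1 kcal/mol. We also note a barrier of 6.4 kcal/mol in electronic energy for the way back. The guess for end minus start in electronic energy, 4.8 kcal/mol, was 1.1 kcal/mol too high. This is the first leg of a ring inversion; the way on to the other chair was not computed.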